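`N#CC[C:1](CC#N)=[S+:9][O-:5].C[C:6]#[CH:7]>>C[C:6]1=[CH:7][C:1](CC#N)(CC#N)[S:9][O:5]1`

`C[C:1](C)=[S+:9][O-:5].C[C:6]#[CH:7]>>C[C:1]1(C)[S:9][O:5][C:6](C)=[CH:7]1`

The two reactions shown share their class: either one, taken from left to right as drawn, is a 1,3-dipolar cycloaddition of a sulfine (a thiocarbonyl oxide) to an alkyne.

The single change between the two structures is the pair of groups on C1: two cyanomethyl groups in the cyanomethyl member, two methyl groups in the methyl member. In both members the left-hand side holds two molecules: a sulfine, with C1 doubly bonded to S9, a formal positive charge on S9 and a formal negative charge on O5, and an alkyne, with C6 and C7 triply bonded. The right-hand side holds one neutral molecule, a five-membered ring made up of C1, S9, O5, C6 and C7. This ring has two bonds that the left-hand side lacks, C1-C7 and O5-C6. C1-S9 drops to a single bond, C7-C6 drops to a double bond, and the formal charges on S9 and O5 are gone. As drawn, no bond is lost altogether. The changed groups stand directly on C1, an atom whose bonds change, on both sides; in the ring, C1 is the carbon between S9 and C7. Each cyano group of the cyanomethyl member lies further off, joined to C1 through a methylene carbon.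

One definition serves both members: right-hand side less left-hand side, taken between the separate, relaxed molecules of the two sides; the four reaction energies are electronic energies, computed at B3LYP-D3(BJ)/def2-SVP; the structures of reactants and products were optimised once, in the gas phase, and both media use them; two reaction energies within 1.0 kcal/mol of each other are too close to call; otherwise the more negative one is named as the lower.

In the gas phase, -66.8 kcal/mol is computed as the reaction energy of the cyanomethyl member, -59.7 kcal/mol as that of the methyl member: the cyanomethyl member is lower in reaction energy by 7.1 kcal/mol.

The cyanomethyl member has a reaction energy of -63.9 kcal/mol in a conductor-like polarizable continuum model of toluene, the methyl member one of -56.7 kcal/mol; the two differ by 7.2 kcal/mol, with the cyanomethyl member the lower.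

On paper, the methyl member's reaction forwards and the cyanomethyl member's backwards add up to an exchange, whose energy is the methyl member's reaction energy less the cyanomethyl member's.

Putting the conductor-like model of toluene in place of the gas phase shifts the cyanomethyl member's reaction energy by +2.9 kcal/mol and the methyl member's by +3.0 kcal/mol; the difference reads +7.1 kcal/mol in the gas phase and +7.2 kcal/mol in the conductor-like model of toluene and so changes by 0.1 kcal/mol.

Within the class (566 counted pairs from 461 reactions), a reaction energy shifts by 2.5 kcal/mol in the median, a difference by 0.3 kcal/mol (sizes only); eight in ten differences change by 0.5 kcal/mol at most; 435 pairs can be ranked in the gas phase, and in the conductor-like model of toluene the ranking is unchanged in 422, reversed in none and lost, as too close, in 13; this pair is part of that count.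

For one more pair from the class, carry the difference in the gas phase over unchanged; eight times out of ten the difference in the conductor-like model of toluene lies within 0.5 kcal/mol of that; the lower member stays the lower in 422 of 435 pairs that can be ranked; single reaction energies are shifted at least twice as much, 2.5 kcal/mol against 0.3 kcal/mol in the median; the 0.5 kcal/mol reflects how the differences scatter, not how accurate the continuum model is.

In this pair the difference changes by 0.1 kcal/mol, within the rule's 0.5 kcal/mol; in the gas phase as in the conductor-like model of toluene, the lower reaction energy belongs to the cyanomethyl member.

How often such an estimate holds was counted on some computed cases of the class; for further cases it may hold less often.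

The def2-SVP basis is too small for the bonds of oxidised sulfur. The gas-phase reaction energies are better taken from ωB97M-V/def2-TZVP, which on the same geometries gives -56.5 kcal/mol for the cyanomethyl member and -48.9 kcal/mol for the methyl member.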